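The bonds at stake, in `CC(=O)N(C)[C:5]1=[C:7](C(F)(F)F)[N:2](C)[C:10](=[O:4])[C:1]1=O>>CC(=O)N(C)[C:5](/[C:7](C(F)(F)F)=[N:2]/C)=[C:1]=O.[C-:10]#[O+:4]`: N2-C10 and C10-C1 break, no new bond forms, and C10 leaves with O4 as carbon monoxide. N2-C7 rises to a double bond, C1-C5 rises to a double bond, C10-O4 rises to a triple bond, and C5-C7 drops to a single bond. The ring opens to a chain.

Beside it stands `C[N:2]1[C:10](=[O:4])[C:1](=[O:6])[C:5](C(=O)C(F)(F)F)=[C:7]1C(F)(F)F`. The ring is the same and one group is swapped: on C5, the acetyl(methyl)amino group gives way to a trifluoroacetyl group. C5 breaks no bond of its own, yet it is bonded to C1, and C1 is the atom that loses C10. N2 sits two bonds away from C5, by way of C7.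

As someone who plans ring openings, I want three things from such a swap. How high is the barrier in each member? How long is C10-C1 at the transition state, with the group next door? And how long is N2-C10, further off?

Now the energies: what follows is electronic energy at ωB97M-V/def2-TZVP on geometries from B3LYP-D3(BJ)/def2-SVP in the gas phase wherever nothing else is named, with each barrier counted from the reactant at its lowest located minimum. In the calculation, from the acetyl(methyl)amino member to the trifluoroacetyl member the barrier in electronic energy above the reactant at its lowest located minimum at ωB97M-V/def2-TZVP//B3LYP-D3(BJ)/def2-SVP in the gas phase goes down by 8.1 kcal/mol, from 47.1 kcal/mol to 39.0 kcal/mol.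

Now the transition states. The charges are IAO charges and the bond orders are of Wiberg's kind, in the IAO basis, at B3LYP-D3(BJ)/def2-SVP. How far along is each? The transition state is late in both members. Take C10-C1, the bond at the neighbour of C5: C10-C1 at the transition state of the acetyl(methyl)amino member, 2.25 Å, is longer than that bond at the transition state of the trifluoroacetyl member, 2.14 Å. Then comes N2-C10: N2-C10 at the transition state of the acetyl(methyl)amino member, 2.18 Å, is longer than that bond at the transition state of the trifluoroacetyl member, 2.13 Å.

A chemist also looks at the charge on the atoms of those two bonds. On C10, the atom that leaves, the charge on C10 at the transition state of the trifluoroacetyl member, 0.23 e, is more positive than that at the transition state of the acetyl(methyl)amino member, 0.20 e. At N2, the charge on N2 at the transition state of the trifluoroacetyl member, -0.19 e, is more positive than that at the transition state of the acetyl(methyl)amino member, -0.22 e. At C1, the charge on C1 at the transition state of the acetyl(methyl)amino member, 0.43 e, and that at the transition state of the trifluoroacetyl member, 0.43 e, are about the same.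

Where does the step end? The reaction energy in electronic energy between the separate, relaxed molecules of the two sides at ωB97M-V/def2-TZVP//B3LYP-D3(BJ)/def2-SVP in the gas phase for the trifluoroacetyl member, 22.5 kcal/mol, is lower than that for the acetyl(methyl)amino member, 30.1 kcal/mol.

The same structures also carry a second set of barriers: the barrier in electronic energy above the reactant at its lowest located minimum at B3LYP-D3(BJ)/def2-SVP in the gas phase for the acetyl(methyl)amino member, 49.8 kcal/mol, is higher than that for the trifluoroacetyl member, 42.3 kcal/mol.

Back to C10-C1: how does its distance at the transition state go with the barrier in this pair?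

In this pair the lower barrier in electronic energy above the reactant at its lowest located minimum at ωB97M-V/def2-TZVP//B3LYP-D3(BJ)/def2-SVP in the gas phase goes with the shorter C10-C1 distance at the transition state.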